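I start with what is drawn. One partner is `C[N:2]=[N+:7]=[N-:9]`, a chain of three nitrogens. N2 carries a methyl group and is bonded to N7. N7 bears the formal positive charge. N9 is the free end and bears the formal negative charge. The other partner is `C[C:8](C)=[CH:1]C=O`. C8 carries two methyl groups. C1 carries one hydrogen and the aldehyde group. C1 and C8 are drawn with a double bond between them.

The product is `C[N:2]1[N:7]=[N:9][C:8](C)(C)[C@H:1]1C=O`. I trace its ring: N2, N7, N9, C8, C1, and back to N2. That is a ring of five atoms. So two bonds form. N2-C1 is a new bond, joining the nitrogen with the methyl group to the carbon with the aldehyde group. N9-C8 is a new bond, joining the free nitrogen end to the carbon with the two methyl groups. C1-C8 drops to a single bond. N2-N7 drops to a single bond as well. In the product the double bond of the nitrogen chain is drawn between N7 and N9.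

I write down my questions and leave them open. Where do the atoms stand at the reactant end of the path? Where on the path does the transition state lie? How high is the barrier? Is there one stage of bond change or are there several? Where do the atoms stand at the product end?

I need conventions before any number. On the words for bonding, by bond order is meant the Wiberg bond order in the IAO basis, by charge the IAO charge. On the energies, unless something else is named, an energy here is an electronic energy at B3LYP-D3(BJ)/def2-SVP in the gas phase, and a barrier is counted from the complex of the two partners.

Now I walk the path. I begin at the reactant end and look at the two gaps that must close, nitrogen to carbon on each side. 3% into the stretch of the path in which the bonds change, the electronic energy at B3LYP-D3(BJ)/def2-SVP in the gas phase stands at 11.8 kcal/mol above the complex of the two partners; N2-C1 is 2.53 Å long (bond order 0.05), N9-C8 is 2.52 Å long (0.07).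

Next I look for the top. In the calculation, the transition state lies at 45% of the stretch of the path in which the bonds change. The reacting atoms form a ring of five atoms there, and the aldehyde's carbonyl group is s-trans to the reacting C1-C8 double bond. As for its character, judged by how far the bond changes have come, the transition state is early.

Now the height. The path's own top gives a barrier of 22.4 kcal/mol in electronic energy above the complex of the two partners at B3LYP-D3(BJ)/def2-SVP in the gas phase. A second level on the same geometry yields a barrier of 25.9 kcal/mol in electronic energy above the complex of the two partners at ωB97M-V/def2-TZVP//B3LYP-D3(BJ)/def2-SVP in the gas phase.

Next the course of the bond changes. According to the computed bond orders, along the path the bonds change in one stage. I check each new bond for its midpoint. On the aldehyde side, N2-C1 is half changed at 60% of the stretch of the path in which the bonds change. On the side with the two methyl groups, N9-C8 is half changed at 50% of that stretch.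

Last I go to the product end and look at the same two contacts again, now as ring bonds. 96% into the stretch of the path in which the bonds change, the electronic energy at B3LYP-D3(BJ)/def2-SVP in the gas phase stands at 4.4 kcal/mol below the complex of the two partners; N2-C1 is 1.60 Å long (bond order 0.87), N9-C8 is 1.55 Å long (0.92).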